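The step runs thus: `[CoH:3]<-1(<-[C-]#[O+])(<-[C-:5]#[O+])(<-[C-]#[O+])<-[CH:4](=[CH2:1]1)CSc1nc(sn1)NC(=O)Nc1ccc(Br)cc1>>[Co:3](<-[C-]#[O+])(<-[C-:5]#[O+])([CH2:1][CH2:4]CSc1nsc(n1)NC(Nc1ccc(Br)cc1)=O)<-[C-]#[O+]`

C4-H3 forms, and Co3-H3 and Co3-C4 pass into an agostic contact. As drawn, the step is an insertion of an alkene into a cobalt-hydrogen bond that gives the linear alkyl. The ligands of Co3 at the start include three carbon monoxide ligands. OrbMol v2 (a neural network potential) yielded the geometries and energies; OrbMol v2 imitates ωB97M-V/def2-TZVPD, and a small network taught at that level on similar steps corrected both geometries and energies. Besides the carbonyls, Co3 holds H3 and, side-on, the alkene C4-C1. C4 carries a methylene thioether leading to a thiadiazole ring, and a bromophenyl urea stands at the far end of that ring. The alkene starts lined up with the bond from Co3 to H3. In the drawing of the final form, C1 is a methylene on Co3, and C4 is a carbon carrying the former H3 and the chain. On Co3, C5 starts opposite H3, and at the end it stands beside H3.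

The forecaster was given the structures, the type of step, the method and a remark on the start, but no number. The forecaster judged that little reorganisation was needed at the metal, and that the move of H3 to C4 should therefore be easy. It reasoned that the carbonyls, as strong acceptors, made the alkene more electrophilic and left the metal electron-poor, which favoured the transfer. It also expected C5 to hold the metal more tightly as H3 moved away. It judged that the bulky chain on C4 made delivery there slightly harder than delivery to an unsubstituted carbon, while C1 stayed on the metal as an unhindered primary alkyl, and it gave the remote urea and aryl groups little electronic effect. It reasoned that a weak contact from the new C4-H3 bond would recover part of the stabilisation lost in the unsaturated alkyl. It expected a new carbon-hydrogen bond and a firm metal-carbon bond, in place of the metal-hydrogen bond and the hold on the alkene, to make the step modestly downhill. It expected a tight saddle point, fairly early to central, with Co3-H3 only a little stretched and C4-H3 still long.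

Numbers mean gas-phase electronic energy, measured from the starting minimum. The computation returns a 1.7 kcal/mol barrier. The barrier rests on one starting conformer. On the barrier the forecaster offered 9.0 kcal/mol, which is 7.3 kcal/mol too high. Counted from the start, the final form is 4.8 kcal/mol lower, which leaves 6.5 kcal/mol for the reverse step. For the end minus the start the guess stood at -7.0 kcal/mol, 2.2 kcal/mol too low. One barrier of the step, forward or back, is near the method's error. The electronic energies contain no zero-point energy, while a hydrogen moves in this step. All three points were computed with paired spins, as a singlet.

The distances around H3 trace the transfer. C4-H3 is 1.65 Å at the top of the barrier and 1.17 Å in the final form. In the starting form Co3-H3 is 1.48 Å, at the top of the barrier 1.50 Å, in the final form 1.74 Å. The guess of 1.62 Å for C4-H3 in the transition state turned out 0.03 Å too short, and the forecast of 1.55 Å for Co3-H3 in the transition state came out 0.05 Å too long. Co3-C4 moves from 2.24 Å through 2.15 Å at the top of the barrier to 2.22 Å. The former alkene carbons follow the same path. C4-C1 runs from 1.36 Å in the starting form to 1.39 Å at the top of the barrier and to 1.50 Å in the final form, and Co3-C1 is 2.08 Å at the top of the barrier and 1.97 Å in the final form. At the top of the barrier the angle C1-Co3-H3 comes to 88°, and at the top of the barrier the angle Co3-H3-C4 comes to 86°. At the end H3 and C4 are held by Co3 in an agostic contact, which the drawing does not show. One arrangement of the ligands was computed, and no other reactive group of the molecule was examined. The drawing fixed which carbon ends on cobalt, and the calculation did not choose it.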